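All the forecaster could see was the drawing of the step, with the bonds that change marked, plus the level and the medium; it could see no number from the calculation. The step in front of it was `C/[N:3]=[N+:7](\C)[N-:2]C(=O)C(F)(F)F.C[C:6](C)=[CH2:1]>>C[N:3]1[N:7](C)[N:2](C(=O)C(F)(F)F)[CH2:1][C:6]1(C)C`. The step drawn here, read from left to right, is a 1,3-dipolar cycloaddition of an azimine to an alkene. Partner A is `C/[N:3]=[N+:7](\C)[N-:2]C(=O)C(F)(F)F`, which bears N2, N3 and N7, and partner B is `[CH2:1]=[C:6](C)C`, which bears C1 and C6.

Reading the drawing as a chemist at the bench does, partner A is a chain of three nitrogens. N3 is joined to N7 by a double bond and carries a methyl group. N7 carries the formal plus charge and a methyl group of its own. N2 carries the formal minus charge and the trifluoroacetyl group. Partner B is a simple alkene: C1 is a bare methylene end, and C6 carries two methyl groups. Two bonds form, N3-C6 and N2-C1. The product is a five-membered ring with three adjacent nitrogens and two carbons. A synthetic chemist asks three things of a drawing like this: how high the barrier is, how long the new bonds are at the transition state, and what that transition state looks like.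

The forecaster reasoned that the trifluoroacetyl group on N2 should leave partner A short of electrons. The forecaster expected the filled orbital of partner B to pass electrons into the empty orbital of partner A. It reasoned that this donation should leave positive character on C6 and that the two methyl groups should stabilise it. The forecaster concluded that the bond to the open end C1 should lead and that the bond to C6 should trail. It expected N2-C1 to be clearly the shorter of the two at the transition state. It also expected the methyl groups on C6 and N3 to hold N3-C6 back further. The forecaster judged that the good match of the partners should keep the barrier down. It expected the methyl groups at C6 and the bending of partner A to cost something. The forecaster guessed one figure for the barrier and one length for each new bond. It expected a central transition state.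

Now the optimised structure. The saddle point has N3-C6 at 2.17 Å at the transition state. The forecast of 2.50 Å for N3-C6 was 0.33 Å too long. For the other end of partner A, the calculation has N2-C1 at 2.09 Å. The forecast of 2.10 Å for N2-C1 was 0.01 Å too long, which counts as a hit. N2-C1 at the transition state, 2.09 Å, is shorter than N3-C6, 2.17 Å. For scale, the product has N3-C6 at 1.48 Å at the product end of the path and N2-C1 at 1.47 Å.

How far have the bonds come by this point? Bond orders are Wiberg bond orders in the IAO basis and charges are IAO charges, at B3LYP-D3(BJ)/def2-SVP. The new bonds stand at an N3-C6 bond order of 0.37 at the transition state and an N2-C1 bond order of 0.37. The bonds drawn double in the reactants come to an N3-N7 bond order of 1.32 and a C6-C1 bond order of 1.43. N3-C6 has covered 39% of the way to its product bond order, and N2-C1 has covered 38% of the way to its product bond order. On average the two forming bonds stand at 39% of their change in bond order. On the place of the transition state along the path, the blind forecast that the transition state would be central does not hold: the saddle point is early. The path runs in one stage, and N3-C6 and N2-C1 are about equally far along at the transition state.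

Next, the electrons. Partner B has given up 0.12 e of charge at the transition state, and partner A has taken up 0.12 e of charge at the transition state. On the orbitals of the two partners, the gap from the HOMO of partner A to the LUMO of partner B at B3LYP-D3(BJ)/def2-SVP, 7.7 eV, is larger than the gap from the HOMO of partner B to the LUMO of partner A at B3LYP-D3(BJ)/def2-SVP, 3.9 eV.

That leaves the question a chemist cares about most: what does it cost to get there? Barriers are counted from the complex of the two partners; unless something else is named they are given in electronic energy, in the gas phase, at B3LYP-D3(BJ)/def2-TZVP//B3LYP-D3(BJ)/def2-SVP. Bending each partner into its final shape has a price, and the electronic distortion energy of partner A at B3LYP-D3(BJ)/def2-SVP in the gas phase, 10.0 kcal/mol, is smaller than that of partner B, 11.5 kcal/mol. The two partners then meet with an electronic interaction energy of -15.0 kcal/mol between the two distorted partners at the transition state at B3LYP-D3(BJ)/def2-SVP in the gas phase. For the step as a whole, the calculation has a reaction energy of -19.2 kcal/mol in electronic energy between the minima at the two ends of the path at B3LYP-D3(BJ)/def2-TZVP//B3LYP-D3(BJ)/def2-SVP in the gas phase. One barrier figure is a barrier in electronic energy above the separated molecules at B3LYP-D3(BJ)/def2-SVP in the gas phase that comes to 6.4 kcal/mol. The main figure is a barrier in electronic energy above the complex of the two partners at B3LYP-D3(BJ)/def2-TZVP//B3LYP-D3(BJ)/def2-SVP in the gas phase that comes to 19.6 kcal/mol. The blind forecast of 16.0 kcal/mol for the barrier in electronic energy above the complex of the two partners at B3LYP-D3(BJ)/def2-TZVP//B3LYP-D3(BJ)/def2-SVP in the gas phase was 3.6 kcal/mol too low.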